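Here are your two molecules: `[N-:5]=[N+:7]=[O:9]` and `COCC[C:4]#[CH:1]`. What sits on the atoms that will react? In the alkyne, C1 carries a hydrogen and nothing else. C4 carries the chain, which runs through two methylene groups to a methoxy group. In the other partner, N5 and O9 are the two ends of a chain of three atoms, with N7 between them. As drawn, N5 has the formal negative charge and N7 the formal positive charge.

You have two different ends meeting two different ends. In how many ways can they join? In two. Here is one of them: `[N-:5]=[N+:7]=[O:9].COCC[C:4]#[CH:1]>>COCC[c:4]1[o:9][n:7][n:5][cH:1]1`. O9-C4 and N5-C1 form, and the substituted carbon ends up at oxygen in `COCCc1cnno1`. Here is the other: `[N-:5]=[N+:7]=[O:9].COCC[C:4]#[CH:1]>>COCC[c:4]1[n:5][n:7][o:9][cH:1]1`. O9-C1 and N5-C4 form, and the substituted carbon ends up at nitrogen in `COCCc1conn1`. Two bonds form on each path, and each product is a ring of five atoms.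

What should you expect from the structures alone? The forecaster reasoned that the empty orbital of the three-atom partner would take electron density from the filled orbital of the triple bond. It reasoned that this empty orbital would sit mainly on N5 and that the filled orbital would have its larger lobe on C1. The forecaster expected that matching the large lobes would pair N5 with C1 and leave O9 for C4. The forecaster expected that the path with the substituted carbon at oxygen would have the lower barrier. The forecaster thought that a plain alkyl chain would polarise the triple bond to a limited degree, and that the gap between the two paths should be real but small.

What follows is electronic energy at ωB97M-V/def2-TZVP on geometries from B3LYP-D3(BJ)/def2-SVP in the gas phase, with each barrier counted from the separated molecules, wherever nothing else is named. Now the order of the two barriers. The blind forecast that the substituted carbon at oxygen path would have the lower barrier holds: the barrier in electronic energy above the separated molecules at ωB97M-V/def2-TZVP//B3LYP-D3(BJ)/def2-SVP in the gas phase on the substituted carbon at oxygen path, 28.3 kcal/mol, is lower than that on the substituted carbon at nitrogen path, 29.9 kcal/mol. As for the size of the gap, the blind forecast of 2.0 kcal/mol for the gap by which the substituted carbon at oxygen path would lie below the other, both barriers taken in electronic energy above the separated molecules at ωB97M-V/def2-TZVP//B3LYP-D3(BJ)/def2-SVP in the gas phase, came out 0.4 kcal/mol too large, which counts as a hit.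

Let us walk to the transition states, and keep one definition at hand: by bond order is meant the Wiberg bond order in the IAO basis, at B3LYP-D3(BJ)/def2-SVP. On both paths the reacting atoms form a ring of five atoms there. Take the path in which O9 meets C4: the optimised structure has O9-C4 at 2.16 Å and N5-C1 at 2.01 Å at the transition state of the substituted carbon at oxygen path. How far have the bonds come on this path? The two forming bonds have made 27% of their change in bond order on average, and the structure shows a synchronicity of 0.83 at the transition state of the substituted carbon at oxygen path.

Turn to the path in which O9 meets C1 and N5 meets C4. Its saddle point has O9-C1 at 2.11 Å and N5-C4 at 2.04 Å at the transition state of the substituted carbon at nitrogen path. Here the two forming bonds have made 28% of their change in bond order on average, and the structure shows a synchronicity of 0.91 at the transition state of the substituted carbon at nitrogen path.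

So where does the pair stand? The substituted carbon at oxygen path is favoured over the substituted carbon at nitrogen path, of the paths computed. In the calculation, the barrier in electronic energy above the separated molecules at ωB97M-V/def2-TZVP//B3LYP-D3(BJ)/def2-SVP in the gas phase of the substituted carbon at oxygen path lies 1.6 kcal/mol below that of the substituted carbon at nitrogen path.

What sets the two saddle points apart? Begin with their place along the path: the transition state is early in both paths. Next, you can ask about bond change at those two points: the mean share of their change in bond order that the two forming bonds have made at the transition state of the substituted carbon at nitrogen path, 28%, and that at the transition state of the substituted carbon at oxygen path, 27%, are about the same. And the balance between the two forming bonds? The synchronicity at the transition state of the substituted carbon at nitrogen path, 0.91, is larger than that at the transition state of the substituted carbon at oxygen path, 0.83. What about the products at the far end of each path? The reaction energy in electronic energy between the separate, relaxed molecules of the two sides at ωB97M-V/def2-TZVP//B3LYP-D3(BJ)/def2-SVP in the gas phase on the substituted carbon at nitrogen path, -46.0 kcal/mol, and that on the substituted carbon at oxygen path, -46.9 kcal/mol, are about the same. Take one more look at the two barriers: the barrier in electronic energy above the separated molecules at B3LYP-D3(BJ)/def2-SVP in the gas phase on the substituted carbon at nitrogen path, 24.4 kcal/mol, is higher than that on the substituted carbon at oxygen path, 22.9 kcal/mol.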